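`C/[C:1](=[N:7]/[CH:8]=[CH:6]\O)[CH2:3]C`

Which way, and how far, is the barrier of this step corrected, and what margin do I keep on a further step of the same kind?

Start with what the drawing shows on the reacting atoms: C1 carries a methyl group and an ethyl group whose methylene end is C3, and C6 carries a hydroxyl group, in `C/[C:1](=[N:7]/[CH:8]=[CH:6]\O)[CH2:3]C>>C[C-:1]=[N+:7]=[CH:8][CH:6](O)[CH2:3]C`. This step is classed by the bonds that change in it: a carbon-carbon bond forms, a carbon-carbon bond breaks, a carbon-nitrogen single bond becomes a double bond and a carbon-carbon double bond becomes a single bond; the other members are steps that start from one molecule, taken from a public data set and computed anew, that share this pattern. The class takes in which changing bonds share an atom and leaves out all else in a structure; in size the members go up to 9 non-hydrogen atoms.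

Now take the molecule itself. The reactant is an open chain of four atoms, C1, N7, C8 and C6, with a double bond at each end and a single bond between N7 and C8. C8 and C6 each bear one hydrogen, and C3 bears two hydrogens and the methyl group of the ethyl group. C1 and C6 stand at the two ends of that chain, three bonds apart. The C3-C1 bond breaks and the new C3-C6 bond forms. C6-C8 drops to a single bond, and C8-N7 rises to a double bond. The product is again an open chain, neutral overall. In it, C6 bears the hydroxyl group, one hydrogen, C3 and C8; N7 bears two double bonds and a formal positive charge; C1 now bears the methyl group, its double bond to N7 and a formal negative charge.

Measured from the minimum at the reactant end of the path, the two barriers share one level, B3LYP-D3(BJ)/def2-SVP in the gas phase, which also gave geometries and harmonic frequencies; in this class one molecule passes through the saddle point. Zero-point energy is what a molecule's vibrations keep at absolute zero; a barrier takes in its change from starting point to saddle point. This step's barrier goes from 88.4 kcal/mol in electronic energy to 84.9 kcal/mol with zero-point energy: by -3.5 kcal/mol. Over 36 counted steps of the class: a median correction of -2.8 kcal/mol, -3.6 kcal/mol to -1.4 kcal/mol for four in five; this step's correction lies inside that range. The rule to carry over: electronic barrier less 2.8 kcal/mol gives the barrier with zero-point energy, within 1.4 kcal/mol for at least four in five counted steps. Here: 88.4 kcal/mol less 2.8 kcal/mol leaves 85.6 kcal/mol, against 84.9 kcal/mol computed: 0.7 kcal/mol apart, inside the margin.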